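Every bond stays in place across this step, and the structure you see at the start is the structure you see at the end. Here is the molecule: `NC(=O)c1cc(F)c(-c2c(=O)c[cH:3][n:10]3c2cc[cH:6][c:9]3-[c:5]2[cH:4]cc(c[c:1]2[F:7])F)c(F)c1`. A neural network potential named OrbMol v2 yielded the energies and coordinates. Now find the part that moves: C9-C5, the single bond joining a pair of fused rings that share N10 to a phenyl ring carrying fluorine at C1. The step is a biaryl-type turn through the plane. What flanks that bond? Next to the axis, C6 bears a hydrogen, N10 belongs to a fused ring, C4 bears a hydrogen and C1 bears a fluorine. Look one atom further out as well: H3 sits on a carbon bonded to N10, in the other ring of the fused pair. Far from the bond, that ring holds a ketone and a fluorinated phenyl ring with an amide group. Which way does the phenyl ring go past? At the saddle point N10 faces C4 and C6 faces C1. The passage with N10 facing C1 was not computed. That leaves the drawing with open questions about shape and cost, and you can take them in turn.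

How far do the rings turn toward each other? The twist of one ring against the other goes from about 70° before the turn to 21° at the transition state and to about 70° after the turn. The torsion angle N10-C9-C5-C1 measures 152° at the saddle. What meets along the edges? On the edge where N10 faces C4, the closest contact at the saddle point is H3···H4 at 1.75 Å. At the transition state, where C6 meets C1, H6···F7 is down to 2.06 Å. And what does the frame around the axis do? At the saddle point C9-C5 reads 1.50 Å; it is 1.48 Å before the turn and 1.48 Å after the turn. The angle C9-C5-C4 runs from 121° through 127° in the transition state to 121°.

Before the energies, take note of where they come from. The potential imitates ωB97M-V/def2-TZVPD. What does the passage cost? Barriers start from the first minimum, in gas-phase electronic energy. The path crosses a saddle point 18.6 kcal/mol above the start. The path was traced from a single initial conformer. And where does the turn end, measured against its start? End minus start comes to 0.1 kcal/mol, and the two count as level.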